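`C[N:9]([NH:4]O)[CH:7](C)[CH:3]=O`

Which bonds between C3, N4, C7 and N9 have to be made and broken in `C[N:9]([NH:4]O)[CH:7](C)[CH:3]=O>>C/[N:9]=[CH:7]\C.O=[CH:3][NH:4]O`? This step is classed by the bonds that change in it: a carbon-nitrogen bond forms, a carbon-carbon bond breaks, a nitrogen-nitrogen bond breaks and a carbon-nitrogen single bond becomes a double bond; the other members are steps that start from one molecule, taken from a public data set and computed anew, that share this pattern. For the class it counts which bonds change and which of them share an atom, nothing else in the molecule; no member has more than 9 non-hydrogen atoms.

Now read the reactant with me, atom by atom. C7 is a saturated carbon with four partners: a hydrogen, a methyl group, the aldehyde carbon C3 and the nitrogen N9. What does N9 carry? You find a methyl group, C7 and N4, each on a single bond. N4 carries one hydrogen and a hydroxyl group. C3 carries a hydrogen and a double bond to oxygen. You can trace a chain of four atoms here, C3, C7, N9, N4, and its two ends share no bond as drawn.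

Where do the changes fall on that chain? N4-C3 forms between the two ends. C7-C3 breaks, and N9-N4 breaks. C7-N9, the middle link, rises to a double bond. At the saddle point, N4, C3, C7 and N9 form a ring of four atoms.

What do you get out? You get two molecules. One is the imine `C/[N:9]=[CH:7]\C`, where C7 bears a hydrogen and a methyl group beside its double bond and N9 bears a methyl group. The other is `O=[CH:3][NH:4]O`, a formamide: C3 now bears N4, and N4 bears a hydrogen and a hydroxyl group.

B3LYP-D3(BJ)/def2-SVP for energies, geometries and harmonic frequencies alike, an ideal gas at 298.15 K and 1 atm; in this class one molecule passes through the saddle point, and barriers count from the minimum at the reactant end of the path. Three terms lead from the electronic barrier to the free energy of activation: zero-point energy, thermal enthalpy, and minus the temperature times the entropy, each as a change. This step's barrier is 55.8 kcal/mol in electronic energy and 54.3 kcal/mol in free energy: a correction of -1.5 kcal/mol. 55 of this class's steps give a median correction of -2.7 kcal/mol; their middle four fifths span -4.3 kcal/mol to -1.0 kcal/mol; the step told here lies inside that range. To estimate a further step of this class, take 2.7 kcal/mol off its electronic barrier and expect to be within 1.7 kcal/mol, as for at least four in five counted steps. Here: 55.8 kcal/mol less 2.7 kcal/mol leaves 53.1 kcal/mol, against 54.3 kcal/mol computed: 1.2 kcal/mol apart, inside the margin.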